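Start with the drawn reaction: `O=S(=O)(n1c(N)nc2c1cc(cc2)/C(=C/[C:8]#[CH:1])c1ccccc1F)C(C)C.C1C([N:6]=[N+:4]=[N-:5])CCCC1>>Fc1ccccc1/C(=C\[c:8]1[cH:1][n:6](C2CCCCC2)[n:4][n:5]1)c1ccc2c(c1)n(S(=O)(=O)C(C)C)c(n2)N`. On the left you have the substrate. Its alkyne joins the terminal carbon C1, which carries a hydrogen, to C8, and C8 is attached to an alkene. The other alkene carbon bears a fluorophenyl ring and a sulfonylated benzimidazole. Beside it stands the cyclohexyl azide, a chain of three nitrogens: N6 bears the cyclohexyl ring, N4 sits in the middle, and N5 is the terminal atom. What has to happen? Two bonds form, C1-N6 and C8-N5. On the right the two molecules are one, with a five-membered triazole ring in place of the alkyne. As drawn, the step is a cycloaddition of an azide to a terminal alkyne that gives the 1,4-triazole.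

Now imagine you had only these drawings. The forecaster had the structures, the bonds that change, the method and the questions, and no number. What did it make of them? The forecaster reasoned that the main cost would be bending the azide and the alkyne. It expected little polar help because it judged neither partner strongly activated. The forecaster argued that conjugation of the alkyne with the alkene should bring the barrier down a little. Dispersion contact between the cyclohexyl group and the aryl framework should help in the same direction. And the two new bonds? The forecaster expected C1 to approach N6 closely. It reasoned that the substituted, conjugated C8 should lag slightly, so that C8-N5 would be marginally the longer distance.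

Now for the calculation. The origin of energies and coordinates is a neural network potential named OrbMol v2. The potential imitates ωB97M-V with def2-TZVPD. A small network trained on similar steps at the potential's target DFT level corrected both geometries and energies. The measure is gas-phase electronic energy, from the separate molecules. How high is the climb? This step has a barrier that comes to 18.2 kcal/mol. The blind guess of 18.0 kcal/mol for the barrier proved 0.2 kcal/mol too low. Set the two sides against each other and you get a reaction energy of -76.0 kcal/mol between the separate, relaxed molecules of the two sides. A single starting conformer lies behind the barrier.

Let us look inside the saddle point. Charges and Wiberg bond orders come from GFN2-xTB. The new bonds appear as C1-N6 with a bond order of 0.28 in the transition state and C8-N5 with a bond order of 0.21. In the alkyne you find C1-C8 with a bond order of 2.52. Along the azide you find N6-N4 with a bond order of 1.46 and N4-N5 with a bond order of 2.11.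

What about the distances? The product has C1-N6 at 1.35 Å at the product end of the path and a C8-N5 distance of 1.36 Å at the product end. And at the saddle point? The terminal carbon shows C1-N6 at 2.08 Å in the transition structure. The forecast of 2.18 Å for C1-N6 proved 0.10 Å too long. The other new bond shows a C8-N5 separation of 2.24 Å in the transition structure. The forecast of 2.20 Å for C8-N5 was 0.04 Å too short.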